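A: Take the drawing: `o1c(cc2ccccc21)[C@H](Nc1c2ccccc2ccc1)C[CH:3]=[CH2:1].C1C([C:7]#[N+:6][O-:8])CCCC1>>[N:6]1=[C:7]([CH2:1][C@@H:3](C[C@H](c2oc3c(cccc3)c2)Nc2c3c(cccc3)ccc2)[O:8]1)C1CCCCC1`. On the left, the substrate has a terminal alkene, with C1 as its methylene carbon and C3 as its internal carbon. A methylene group joins C3 to a stereocentre that bears a benzofuran ring and an amine nitrogen with a naphthyl ring.

B: And the partner?

A: The cyclohexyl nitrile oxide has the chain C7, N6, O8. C7 carries the cyclohexyl ring, N6 is formally positive and O8 is formally negative.

B: Which bonds must form?

A: C1-C7 forms and C3-O8 forms. C1-C3 turns into a single bond, and the product shows a double bond between C7 and N6. The product carries a new five-membered ring holding one oxygen and one nitrogen. Read left to right, the step is a cycloaddition of a nitrile oxide to a terminal alkene.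

B: What was forecast from the drawing?

A: The forecaster was given the structures, the changing bonds, the method and the questions, but no number. The forecaster reasoned that this alkene has no conjugating group to polarize it. The forecaster thought that bending the linear dipole at C7 and N6 would be the main cost. The forecaster expected the naphthyl and benzofuran rings to make dispersive contact with the dipole and lower the barrier.

B: And the distances?

A: The forecaster reasoned that C1-C7 should be the shorter distance because C1 is accessible and C7 has a large orbital coefficient. The forecaster expected C3-O8 to be the longer distance because C3 is the more hindered carbon.

B: Now the energies.

A: The scale is gas-phase electronic energy, from the separate molecules. The source of both energies and geometries is a neural network potential, OrbMol v2. The potential was fitted to ωB97M-V with def2-TZVPD. A small network taught on similar steps at the potential's target DFT level corrected geometries and energies alike. The step carries a -50.7 kcal/mol reaction energy between the separate, relaxed molecules of the two sides.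

B: And the barrier?

A: The saddle point gives an activation barrier of 13.4 kcal/mol. The blind forecast of 10.0 kcal/mol for the barrier turned out 3.4 kcal/mol too low. The path was traced from a single initial conformer.

B: What happens to the charge on the two partners?

A: Charges and Wiberg bond orders are those of GFN2-xTB. The substrate has given up electron density at the saddle point, and the cyclohexyl nitrile oxide has taken up electron density at the transition state.

B: What do the bonds of the reactants look like in that picture?

A: The computation gives a bond order of 1.69 for C1-C3 at the saddle point, a bond order of 2.11 for C7-N6 and a bond order of 1.36 for N6-O8.

B: And the pair that forms?

A: Here the same structure shows a bond order of 0.27 for C1-C7 and a bond order of 0.19 for C3-O8.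

B: What are the lengths of those bonds in the product?

A: The product has C1-C7 measuring 1.51 Å in the path's last minimum and C3-O8 at 1.44 Å at the end of the path.

B: Then the saddle point itself, carbon pair before oxygen.

A: The computed structure shows a C1-C7 distance of 2.18 Å in the transition state. The guess of 2.25 Å for C1-C7 proved 0.07 Å too long. On the oxygen side, the saddle point shows C3-O8 at 2.27 Å in the transition state. The forecast of 2.45 Å for C3-O8 turned out 0.18 Å too long.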